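Let's begin with what the two paths share, and you can draw along with me. Both start from the same pair of molecules: the diene `C/[CH:7]=[CH:6]/[CH:3]=[CH2:2]` and the sulfur partner `CC1(C)CC(C)(C)[C:5]1=[S:1]`, a four-membered ring with four methyl groups and a carbon-sulfur double bond at C5. Both paths join the two ends of the diene to the two atoms of that double bond. What does each product look like? Each holds a new six-membered ring with one sulfur atom and one carbon-carbon double bond, and the four-membered ring stays whole. In the drawn structures of both paths, C5-S1 drops to a single bond, C3-C6 rises to a double bond, and C2-C3 and C6-C7 drop to single bonds.

So what differs? Only which end of the diene meets which atom. Look at the two ends: C7 carries the methyl group, and C2 is the methylene end. The path called sulfur at more substituted end runs `C/[CH:7]=[CH:6]/[CH:3]=[CH2:2].CC1(C)CC(C)(C)[C:5]1=[S:1]>>CC1(C)CC(C)(C)[C:5]12[CH2:2][CH:3]=[CH:6][C@@H:7](C)[S:1]2`, and there C7-S1 and C2-C5 form. The path called sulfur at less substituted end runs `C/[CH:7]=[CH:6]/[CH:3]=[CH2:2].CC1(C)CC(C)(C)[C:5]1=[S:1]>>CC1(C)CC(C)(C)[C:5]12[C@H:7](C)[CH:6]=[CH:3][CH2:2][S:1]2`, and there C2-S1 and C7-C5 form.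

You now have the fork, and three questions stand open. How far have the new bonds come at each transition state? How high is each barrier? And what tells the two transition states apart?

You need a yardstick for progress, and here it is: the charges are IAO charges and the bond orders are of Wiberg's kind, in the IAO basis, at B3LYP-D3(BJ)/def2-SVP. Take the sulfur at more substituted end path. How far along is it at its saddle point? On average the two forming bonds stand at 34% of their change in bond order at the transition state of the sulfur at more substituted end path, and the transition state of the sulfur at more substituted end path is early. Now put the same question to the sulfur at less substituted end path. On average the two forming bonds stand at 43% of their change in bond order at the transition state of the sulfur at less substituted end path, and the transition state of the sulfur at less substituted end path is central. Which of its two new bonds has come further? At the transition state of the sulfur at less substituted end path, C2-S1 is further along than C7-C5.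

Now for the energies, and you need the convention: unless something else is named, an energy here is an electronic energy at ωB97M-V/def2-TZVP on geometries from B3LYP-D3(BJ)/def2-SVP in the gas phase and a barrier is counted from the separated molecules. How high is each barrier from that common zero? From the sulfur at more substituted end path to the sulfur at less substituted end path the barrier in electronic energy above the separated molecules at ωB97M-V/def2-TZVP//B3LYP-D3(BJ)/def2-SVP in the gas phase goes up by 4.5 kcal/mol, from 18.9 kcal/mol to 23.4 kcal/mol. For the fork you drew at the start, the sulfur at more substituted end path is favoured over the sulfur at less substituted end path, of the paths computed. You can set beside this the barriers from the geometry calculation: the barrier in electronic energy above the separated molecules at B3LYP-D3(BJ)/def2-SVP in the gas phase on the sulfur at more substituted end path, 12.7 kcal/mol, is lower than that on the sulfur at less substituted end path, 17.4 kcal/mol. And what about the two products? The reaction energy in electronic energy between the separate, relaxed molecules of the two sides at ωB97M-V/def2-TZVP//B3LYP-D3(BJ)/def2-SVP in the gas phase on the sulfur at less substituted end path, -24.0 kcal/mol, is higher than that on the sulfur at more substituted end path, -31.8 kcal/mol.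

Let's go back to the transition states and take one question at a time. How evenly do the two new bonds move on each path? The synchronicity at the transition state of the sulfur at less substituted end path, 0.72, is smaller than that at the transition state of the sulfur at more substituted end path, 0.93. Next, where does the charge sit? Begin with sulfur, the atom that changes its diene partner across the fork. The charge on S1 at the transition state of the sulfur at more substituted end path, -0.12 e, is more negative than that at the transition state of the sulfur at less substituted end path, 0.03 e. Now look at the two diene carbons that take the new bonds. One path shows C2 with a charge of -0.26 e at the transition state of the sulfur at more substituted end path and C7 with a charge of -0.07 e. The other shows C7 with a charge of -0.12 e at the transition state of the sulfur at less substituted end path and C2 with a charge of -0.26 e. That leaves C5, the ring carbon bonded to S1 on both paths. The charge on C5 at the transition state of the sulfur at less substituted end path, -0.16 e, is more negative than that at the transition state of the sulfur at more substituted end path, -0.09 e. Does the charge on C5 at the transition state go with the barrier in this pair? In this pair the lower barrier in electronic energy above the separated molecules at ωB97M-V/def2-TZVP//B3LYP-D3(BJ)/def2-SVP in the gas phase goes with the less negative charge on C5 at the transition state.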